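The first thought on seeing `CC[C:9]#[N+:1][N-:2]C.C[C:5]#[C:4]CO>>CC[c:9]1[n:1][n:2](C)[c:4](CO)[c:5]1C` would go to the linear three-atom unit on the left and to the plain alkyl groups on its ends, which would give it no conjugative stabilization. As drawn, from left to right, this step is a 1,3-dipolar cycloaddition of a nitrile imine to an alkyne. Partner A is `CC[C:9]#[N+:1][N-:2]C`, which bears N1, N2 and C9, and partner B is `C[C:5]#[C:4]CO`, which bears C4 and C5. In partner A, N1 stands between C9 and N2; C9 carries an ethyl group and N2 a methyl group. In partner B, C4 and C5 are the two carbons of the triple bond; C5 carries a methyl group and C4 a hydroxymethyl group. In the drawing, C9-C5 and N2-C4 form in the same step. The drawn product holds a five-membered ring.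

The forecaster reasoned that partner A should be quite reactive, and that this would keep the barrier moderate. Partner B would bring no electron-withdrawing activation, so the interaction should be only weakly polarized and the barrier should not be especially low either. The forecaster judged the carbon terminus of partner A to be the more strongly interacting end. It concluded that C9-C5 should be the shorter of the two contacts at the transition state and that N2-C4 should be the longer. The groups at both ends should be mild and alike in effect, and the forecaster thought that they would mainly keep both distances long. The forecaster reasoned that the step would be strongly exothermic and that the ring would yield its stabilization only late. The transition state should therefore come early, with the ring only loosely assembled and partner B still close to linear.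

The calculation can now speak to each of these points. What follows is electronic energy with zero-point energy at PBE0-D3(BJ)/def2-TZVP on geometries from B3LYP-D3(BJ)/def2-SVP in the gas phase, with each barrier counted from the complex of the two partners, wherever nothing else is named. How high is the step? The climb comes out as a barrier of 13.1 kcal/mol at PBE0-D3(BJ)/def2-TZVP//B3LYP-D3(BJ)/def2-SVP in the gas phase, in electronic energy with zero-point energy, above the complex of the two partners. The blind forecast of 12.0 kcal/mol for the barrier in electronic energy with zero-point energy above the complex of the two partners at PBE0-D3(BJ)/def2-TZVP//B3LYP-D3(BJ)/def2-SVP in the gas phase lies 1.1 kcal/mol under the calculated value and counts as a hit. For the step as a whole, the calculation next sets down a -98.9 kcal/mol reaction energy at PBE0-D3(BJ)/def2-TZVP//B3LYP-D3(BJ)/def2-SVP in the gas phase, in electronic energy with zero-point energy, between the minima at the two ends of the path.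

Where do the reacting atoms stand at the top of the climb? The transition state has a single imaginary frequency of 356i cm-1. Of the stretching of the two forming bonds in the imaginary mode, C9-C5 makes up 71%. On the carbon side, the optimised structure has a C9-C5 distance of 2.28 Å at the transition state. The forecast of 2.20 Å for C9-C5 is 0.08 Å shorter than the calculated value and counts as a hit. On the nitrogen side, it has an N2-C4 distance of 2.50 Å. The forecast of 2.55 Å for N2-C4 is 0.05 Å longer than the calculated value and counts as a hit. The ring closes with a C9-C5 distance of 1.43 Å at the product end of the path and an N2-C4 distance of 1.37 Å.

What does it cost to bring the partners into this geometry? Here the calculation reports that the electronic distortion energy of partner A at B3LYP-D3(BJ)/def2-SVP in the gas phase, 11.8 kcal/mol, is larger than that of partner B, 8.7 kcal/mol. Against this stands an electronic interaction energy of -21.0 kcal/mol between the two distorted partners at the transition state at B3LYP-D3(BJ)/def2-SVP in the gas phase.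

The frontier orbitals come next. Partner A has the HOMO of partner A at -5.7 eV at B3LYP-D3(BJ)/def2-SVP and the LUMO of partner A at -0.2 eV at B3LYP-D3(BJ)/def2-SVP. Partner B has the HOMO of partner B at -7.0 eV at B3LYP-D3(BJ)/def2-SVP and the LUMO of partner B at 0.7 eV at B3LYP-D3(BJ)/def2-SVP. Across the two partners, the gap from the HOMO of partner A to the LUMO of partner B at B3LYP-D3(BJ)/def2-SVP, 6.4 eV, is smaller than the gap from the HOMO of partner B to the LUMO of partner A at B3LYP-D3(BJ)/def2-SVP, 6.7 eV.

Charges are IAO charges and bond orders are Wiberg bond orders in the IAO basis, at B3LYP-D3(BJ)/def2-SVP. Between the partners, partner A has given up 0.08 e of charge at the transition state, and partner B has taken up 0.08 e of charge at the transition state.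

How far have the bonds come? The computed structure holds a C9-C5 bond order of 0.24 at the transition state and an N2-C4 bond order of 0.18. Beside them stand a C9-N1 bond order of 2.10 and a C5-C4 bond order of 2.54. C9-C5 has covered 19% of the way to its product bond order, and N2-C4 has covered 14% of the way to its product bond order. On average the two forming bonds stand at 16% of their change in bond order. The blind forecast that the transition state would be early holds: the transition state is early.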